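`C1C[C:9](=[O+:8][O-:7])C1.Brc1ccc(C[SH:1])cc1`

Which of the bonds C9-S1, O7-H1 and S1-H1 have to be made here, and which have to be broken? Read it off the reaction as drawn: `C1C[C:9](=[O+:8][O-:7])C1.Brc1ccc(C[SH:1])cc1>>Brc1ccc(C[S:1][C:9]2([O:8][OH:7])CCC2)cc1`. As drawn, from left to right, this step is an addition of the S-H bond of a single thiol molecule across a carbonyl oxide, computed in the gas phase.

On the left you have two molecules. The carbonyl oxide is built on a four-membered carbon ring. C9 is a member of that ring, with two methylene groups as its ring neighbours and no hydrogen of its own. Outside the ring, C9 has a double bond to O8, and O8 is joined to O7; as drawn, O8 carries a formal plus charge and O7 a formal minus charge. What is the partner? A thiol: S1 holds H1 and a methylene group, and that methylene group is bonded to a benzene ring with a bromine atom at the opposite ring position.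

On the right you have one molecule, drawn with no formal charges. What is new there? C9-S1 forms, joining the sulfur of the thiol to the ring carbon. O7-H1 forms as well, and S1-H1 is lost: H1 passes from S1 to O7. C9-O8 drops to a single bond. Now look at C9 in the product: it has four neighbours, namely S1, O8 and its two ring methylene groups. S1 has two neighbours, C9 and the benzylic methylene group. The oxygen end is a hydroperoxide group, in which O8 links C9 to O7 and O7 carries the former H1.

The two levels differ in how the energy is computed, not in the structures: the geometries are those of B3LYP-D3(BJ)/def2-SVP; a reaction energy is the difference between the separate, relaxed molecules of the two sides; electronic energies in the gas phase are used throughout. For this step the calculation gives a reaction energy of -51.8 kcal/mol at M06-2X/def2-TZVP and of -50.9 kcal/mol at ωB97M-V/def2-TZVP; that is a shift of +0.9 kcal/mol. Within the class, over 92 counted steps, the median shift is +0.9 kcal/mol, with eight of ten between +0.7 kcal/mol and +1.2 kcal/mol; among those counted, this step lies inside that span. For a further step in this class, its reaction energy at M06-2X/def2-TZVP plus 0.9 kcal/mol stands for the one at ωB97M-V/def2-TZVP, with a margin of 0.3 kcal/mol, that span's farthest reach from its median; what the margin covers is the shift's spread among the counted steps, not the error of either level. On this step -51.8 kcal/mol plus 0.9 kcal/mol gives -50.9 kcal/mol, which is the value computed at ωB97M-V/def2-TZVP to the tenth; without the median shift the two values lie 0.9 kcal/mol apart.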